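Student: When someone quotes "the barrier" of this cycloaddition, which number do they mean?

Tutor: Start with the structures. In `Cl[c:9]1o[cH:3][cH:1][cH:6]1`, a ring of five atoms, C9 carries a chlorine and is joined to the ring oxygen, as is C3, which carries a hydrogen. In `O=C1C=CC(=O)[CH:8]=[C:7]1Cl`, C7 carries a chlorine, C8 a hydrogen, and each of them is joined to a carbonyl carbon. The new bonds are C9-C8 and C3-C7. C6-C1 rises to a double bond, while C9-C6, C1-C3 and C8-C7 each drop to a single bond. The reacting atoms form a ring of six atoms at the exo transition state, and the product is `O=C1C=CC(=O)[C@@]2(Cl)[C@@H]3C=C[C@@](Cl)(O3)[C@@H]12`.

The forecaster reasoned that the two carbonyl groups and the chlorine on C7 pull density from C7 and C8, so that the quinone should react readily with the furan. It thought the chlorine on C9 would change the barrier hardly at all. It expected the extra chlorine on the dienophile to lower the barrier somewhat. For the reaction energy, the forecaster argued that the furan would give up its ring stabilisation and that the quinone would give up the conjugation of one enone. The forecaster concluded that two new sigma bonds in place of two pi bonds should leave the product only shallowly below the reactants.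

Now a convention is needed: energies are given in electronic energy at ωB97M-V/def2-TZVP//B3LYP-D3(BJ)/def2-SVP in the gas phase, unless something else is named, and a barrier is counted from the separated molecules. For the saddle point the calculation gives a barrier of 17.8 kcal/mol in electronic energy above the separated molecules at ωB97M-V/def2-TZVP//B3LYP-D3(BJ)/def2-SVP in the gas phase. On the height of the climb, the blind forecast of 15.5 kcal/mol for the barrier in electronic energy above the separated molecules at ωB97M-V/def2-TZVP//B3LYP-D3(BJ)/def2-SVP in the gas phase came out 2.3 kcal/mol too low. The blind forecast of -11.0 kcal/mol for the reaction energy in electronic energy between the separate, relaxed molecules of the two sides at ωB97M-V/def2-TZVP//B3LYP-D3(BJ)/def2-SVP in the gas phase came out 0.4 kcal/mol too high, which counts as a hit.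

That was the bare electronic energy. Adding the vibrational ground level, going from electronic energy to electronic energy with zero-point energy at B3LYP-D3(BJ)/def2-SVP in the gas phase moves the barrier, counted from the separated molecules, by 0.6 kcal/mol, which counts as about the same. For the thermal step, going from electronic energy to enthalpy at B3LYP-D3(BJ)/def2-SVP in the gas phase moves the barrier, counted from the separated molecules, by 0.2 kcal/mol, which counts as about the same. Next comes the free energy, where the same saddle point has a barrier of 32.2 kcal/mol in free energy (harmonic, 1 atm) above the separated molecules at ωB97M-V/def2-TZVP//B3LYP-D3(BJ)/def2-SVP in the gas phase. With the soft vibrations handled differently, one finds a barrier of 32.8 kcal/mol in free energy (low modes after Grimme, 1 atm) above the separated molecules at ωB97M-V/def2-TZVP//B3LYP-D3(BJ)/def2-SVP in the gas phase. The standard state of a free energy for dissolved species is a fixed concentration of one mole per litre for every species, in place of a fixed gas pressure. Quoted for that state, the step shows a barrier of 30.3 kcal/mol in free energy (harmonic, 1 M) above the separated molecules at ωB97M-V/def2-TZVP//B3LYP-D3(BJ)/def2-SVP in the gas phase, and with both changes it shows a barrier of 30.9 kcal/mol in free energy (low modes after Grimme, 1 M) above the separated molecules at ωB97M-V/def2-TZVP//B3LYP-D3(BJ)/def2-SVP in the gas phase.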